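Start from the drawing: `Clc1ccc([C:5]#[N+:9][S-:2])cc1.c1csc([CH:6]=[CH2:1])n1>>Clc1ccc([C:5]2=[N:9][S:2][C@H:6](c3nccs3)[CH2:1]2)cc1`. C5 carries the para-chlorophenyl ring and is bonded to N9, and N9 carries S2 at the end of that chain. On the other partner, C6 carries the thiazole ring through the ring carbon between its sulfur and its nitrogen, and C1 is the bare methylene end. C5-C1 and S2-C6 form, C1-C6 drops to a single bond, and C5-N9 goes from drawn triple to drawn double. The product is a five-membered ring.

As drawn, from left to right, this step is a 1,3-dipolar cycloaddition of a nitrile sulfide to an alkene.

What would one guess from the structures alone? The forecaster reasoned that a nitrile sulfide was a high-energy, short-lived dipole. It expected the cost of the approach to be the distortion of bending the dipole and pyramidalizing the alkene carbons. The thiazole ring should delocalize the character building at C6 and ease the barrier against a plain alkene. The para-chloro group should make C5 a touch more electrophilic. Dispersion between the two rings should help a bit. On the energy of the whole step, the forecaster reasoned that two new sigma bonds would replace one pi bond and the weak bonding of the dipole. It argued that the carbon-sulfur bond should temper the energy released. The instability of the nitrile sulfide should more than compensate, in the forecaster's view.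

Now for numbers, with the convention fixed once: energies are given in electronic energy at ωB97M-V/def2-TZVP//B3LYP-D3(BJ)/def2-SVP in the gas phase, unless something else is named, and a barrier is counted from the separated molecules. How high is the climb? The calculation places the saddle point at a barrier of 7.4 kcal/mol in electronic energy above the separated molecules at ωB97M-V/def2-TZVP//B3LYP-D3(BJ)/def2-SVP in the gas phase. The blind forecast of 10.0 kcal/mol for the barrier in electronic energy above the separated molecules at ωB97M-V/def2-TZVP//B3LYP-D3(BJ)/def2-SVP in the gas phase was 2.6 kcal/mol too high.

Note to self: one saddle point, several honest numbers. Stay with the separated molecules as zero and walk through the kinds of energy. First stop is a barrier of 8.2 kcal/mol in electronic energy with zero-point energy above the separated molecules at ωB97M-V/def2-TZVP//B3LYP-D3(BJ)/def2-SVP in the gas phase. Next stop is a barrier of 7.9 kcal/mol in enthalpy above the separated molecules at ωB97M-V/def2-TZVP//B3LYP-D3(BJ)/def2-SVP in the gas phase. After that stands a barrier of 20.2 kcal/mol in free energy (harmonic, 1 atm) above the separated molecules at ωB97M-V/def2-TZVP//B3LYP-D3(BJ)/def2-SVP in the gas phase. Swapping the treatment of the low modes gives a barrier of 21.7 kcal/mol in free energy (low modes after Grimme, 1 atm) above the separated molecules at ωB97M-V/def2-TZVP//B3LYP-D3(BJ)/def2-SVP in the gas phase.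

A free energy for dissolved species refers to a standard state of unit molar concentration for every species, in place of unit pressure. On that state the harmonic treatment comes to a barrier of 18.3 kcal/mol in free energy (harmonic, 1 M) above the separated molecules at ωB97M-V/def2-TZVP//B3LYP-D3(BJ)/def2-SVP in the gas phase. The Grimme treatment comes to a barrier of 19.8 kcal/mol in free energy (low modes after Grimme, 1 M) above the separated molecules at ωB97M-V/def2-TZVP//B3LYP-D3(BJ)/def2-SVP in the gas phase.

Where else can the count begin? The other zero is the complex that the two partners form, and the climb from there is a barrier of 15.8 kcal/mol in electronic energy above the complex of the two partners at ωB97M-V/def2-TZVP//B3LYP-D3(BJ)/def2-SVP in the gas phase. The same start, on the Grimme treatment, has a barrier of 16.8 kcal/mol in free energy (low modes after Grimme, 1 atm) above the complex of the two partners at ωB97M-V/def2-TZVP//B3LYP-D3(BJ)/def2-SVP in the gas phase. Counted from the complex of the two partners the barrier in electronic energy at B3LYP-D3(BJ)/def2-SVP in the gas phase is 11.1 kcal/mol higher than counted from the separated molecules. The depth of the complex is no sharp number here: in a double-zeta basis close partners borrow each other's basis functions, and that lowers both the complex and the transition state by a few kcal/mol against the separated molecules.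

Last, where the step leads. The step has a -51.1 kcal/mol reaction energy in electronic energy between the separate, relaxed molecules of the two sides at ωB97M-V/def2-TZVP//B3LYP-D3(BJ)/def2-SVP in the gas phase. The blind forecast of -47.0 kcal/mol for the reaction energy in electronic energy between the separate, relaxed molecules of the two sides at ωB97M-V/def2-TZVP//B3LYP-D3(BJ)/def2-SVP in the gas phase was 4.1 kcal/mol too high. The path has a -42.7 kcal/mol reaction energy in electronic energy between the minima at the two ends of the path at ωB97M-V/def2-TZVP//B3LYP-D3(BJ)/def2-SVP in the gas phase. The geometry level has a -31.8 kcal/mol reaction energy in electronic energy between the minima at the two ends of the path at B3LYP-D3(BJ)/def2-SVP in the gas phase.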